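I write the step down as drawn before anything else: `c1(Cl)cc(c(-c2c3c([C@@H](CCC3)NC(CC)=O)c[n:2]c2)cc1)F.O=C(NC)[CH2:1][Cl:9]>>C1C[C@H](c2c[n+:2]([CH2:1]C(NC)=O)cc(-c3ccc(cc3F)Cl)c2C1)NC(=O)CC.[Cl-:9]`.

The forecaster reasoned that the lone pair on N2 should attack C1 from the back and expel chloride in one concerted act. It pictured two neutral partners giving a separated ion pair. The forecaster argued that the developing charges would find no help from outside. It concluded that the transition state should lie late.

The forecaster thought the amide carbonyl next to C1 would activate that carbon. It expected the amide hydrogen to lean toward the departing chloride and help it. It assumed the two alkyl ring substituents would enrich the pyridine a little, while the halogenated aryl group should pull some density away. The forecaster reasoned that the two partners should be well bound to each other beforehand. It expected some of that binding to be lost at the attack geometry, which would raise the barrier. From that balance the forecaster inferred one figure for the barrier.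

For the geometry it expected C1-Cl9 to be strongly stretched, and it expected N2-C1 to remain longer than in the product. It thought the activated carbon and the help to chloride would keep the structure from being extremely late. The forecaster inferred one length for each of these bonds.

Now I read the drawing for myself. The substrate is a pyridine ring fused to a six-membered carbocycle. The chloroacetamide carries Cl9 on the methylene carbon C1, and C1 is bonded to the amide carbonyl carbon. N2-C1 forms. C1-Cl9 breaks. In the product N2 carries a positive formal charge, and Cl9 is chloride.

The drawing shows a substitution of halide by the ring nitrogen of a pyridine-type heteroarene.

I need my ground rules before I quote a height.

A neural network potential named OrbMol v2 gave both geometries and energies.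

The zero is the two partners' complex, in gas-phase electronic energy, unless said otherwise.

So I ask how high the saddle point stands. The calculation yields a barrier that comes to 38.8 kcal/mol. The blind guess of 24.0 kcal/mol for the barrier lies 14.8 kcal/mol under the calculated value. The path was followed from one starting conformer.

On to the two changing bonds, and I take their bond orders next. GFN2-xTB yielded charges and Wiberg bond orders. I note N2-C1 with a bond order of 0.40 at the saddle point and C1-Cl9 with a bond order of 0.47.

Now the lengths, one bond at a time. The product has N2-C1 measuring 1.48 Å at the product end. Against that I set an N2-C1 distance of 1.94 Å at the saddle point. The guess of 1.98 Å for N2-C1 is 0.04 Å longer than the calculated value.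

One bond remains. The reactant has C1-Cl9 of length 1.78 Å at the reactant end of the path. Against that I set a C1-Cl9 distance of 2.34 Å at the transition state. The forecast of 2.40 Å for C1-Cl9 is 0.06 Å longer than the calculated value. The potential stands in for ωB97M-V/def2-TZVPD.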